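`N[C:8](=[C:2](O)O[CH3:1])[NH2:3]>>[H]/[N:3]=[C:8](\N)[C:2]1(O)O[CH2:1]1.[H][H]`

Among the hydrogens of the methoxy group and of the amino groups, and the carbons between them, whose charge changes most toward negative on the way to the transition state?

As drawn, the reactant is an alkene with a hydroxy and a methoxy group on one carbon and two amino groups on the other. The products are dihydrogen and a three-membered ring of two carbons and one oxygen that bears a hydroxy and an amidine group. H3-H1 and C1-C2 form; C1-H1 and N3-H3 break. In the calculation where the path ends, the product molecules lie side by side in one complex.

Atom by atom, the IAO charge, at B3LYP-D3(BJ)/def2-SVP, in e at the reactant end of the path, then at the transition state, then at the product end: H1 0.12, -0.06, -0.04; C1 -0.17, -0.12, -0.09; C2 0.21, 0.33, 0.37; C8 0.16, 0.20, 0.26; N3 -0.52, -0.48, -0.52; H3 0.26, 0.06, 0.02.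

H3 is a hydrogen of one amino group and H1 a hydrogen of the methyl group, and the two largest shifts toward negative charge among the named atoms on the way to the transition state are H3's and H1's: 0.20 e and 0.18 e.

C2 is the alkene carbon that holds the hydroxy group and the methoxy oxygen, and among the named atoms C2 has become more positive by 0.12 e on the way to the transition state, more than any other.

Most of the shift in charge on the named atoms is done by the transition state.

The Wiberg bond orders (IAO basis, at B3LYP-D3(BJ)/def2-SVP) of the bonds that change, again at the reactant end of the path, the transition state and the product end: H3-H1 0.00, 0.62, 0.98; C1-C2 0.01, 0.42, 0.97; C1-H1 0.95, 0.26, 0.00; N3-H3 0.91, 0.28, 0.02; C2-C8 1.62, 1.24, 0.93; C8-N3 1.10, 1.47, 1.77.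

C1 is the methyl carbon on the ether oxygen, joined to H1 in the reactant and to C2 in the ring of the product; among the bonds that form or break the one furthest along at the transition state is C1-H1, which breaks, at 72% of its change in bond order; the one least far along is C1-C2, which forms, at 43%.

Added up over the changing bonds that end at one atom, the Wiberg orders at the reactant end of the path, at the transition state and at the product end come to: H3 (H3-H1 and N3-H3): 0.91, 0.90, 1.00, at the transition state neither lowest nor highest by as much as 0.10; H1 (H3-H1 and C1-H1): 0.95, 0.88, 0.98, at the transition state neither lowest nor highest by as much as 0.10; C2 (C1-C2 and C2-C8): 1.63, 1.66, 1.90, at the transition state neither lowest nor highest by as much as 0.10.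

With the reacting atoms in a ring of six at the transition state, the calculation puts on this release of dihydrogen from the methyl and amino groups a 95.5 kcal/mol barrier in electronic energy above the minimum at the reactant end of the path at ωB97M-V/def2-TZVP//B3LYP-D3(BJ)/def2-SVP in the gas phase.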